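Every reacting carbon here carries at least one methyl group as drawn, and two of the three also carry a heteroatom: `C=[C:9](C)[NH2:1].C[C:8](O)=[C:6](C)C>>C=[C:9](C)[C@:8](C)(O)[C:6](C)(C)[NH2:1]`. The steps classed with this one are steps that start from two molecules, taken from a public data set and computed anew; they share one pattern of bonds with it: a carbon-carbon bond forms, a carbon-nitrogen bond forms, a carbon-nitrogen bond breaks and a carbon-carbon double bond becomes a single bond. In the steps of one class the same bonds change and the same ones share an atom; the members have at most 10 non-hydrogen atoms.

One molecule, `C=[C:9](C)[NH2:1]`, is an enamine: C9 carries the amino group with N1, a methyl group and a methylene end joined to it by a double bond. The other, `C[C:8](O)=[C:6](C)C`, is an enol, with a carbon-carbon double bond between C8 and C6. C8 bears the hydroxyl group and a methyl group, C6 bears two methyl groups, and neither carbon of this double bond carries a hydrogen atom. Two bonds form between the molecules: C8-C9 joins the hydroxyl-bearing carbon to the carbon that holds the amino group in the enamine, and C6-N1 joins the nitrogen to the carbon with the two methyl groups. C9-N1 breaks, which parts the amino group from the enamine carbon. C8-C6 drops to a single bond. All of this belongs to one step, and at the saddle point C9, N1, C6 and C8 form a ring of four atoms. The product holds the nitrogen and the oxygen on neighbouring carbons. C6 now bears the amino group, two methyl groups and C8. C8 now bears the hydroxyl group, a methyl group, C6 and C9, four different substituents, and the drawing gives it one defined configuration. C9 now has C8 where N1 stood.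

In this class two molecules meet at the saddle point; level, geometries and harmonic frequencies: B3LYP-D3(BJ)/def2-SVP; ideal gases, 298.15 K, 1 atm each; barriers count from the separated molecules. The Gibbs free energy of activation is the electronic barrier plus the changes in zero-point energy and thermal enthalpy, plus the entropy term, which is minus the temperature times the change in entropy. This step's barrier: 62.8 kcal/mol in electronic energy, 77.6 kcal/mol in free energy; the correction is +14.8 kcal/mol. At the saddle point the two partners travel and tumble as one body; the free motion that is lost shows in the entropy term, +15.6 kcal/mol by itself. Counted over 210 of the class's steps, the correction has a median of +14.1 kcal/mol; the middle four fifths reach from +12.6 kcal/mol to +15.5 kcal/mol; the step told here lies inside that range. With 14.1 kcal/mol added, the electronic barrier met the barrier in free energy within 1.5 kcal/mol in at least four of five counted steps; the same serves for a further step of the class. The rule's answer for this step is 76.9 kcal/mol, the calculated barrier 77.6 kcal/mol; they part by 0.7 kcal/mol: inside the margin.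

How often such an estimate holds was counted on some computed cases of the class; for further cases it may hold less often.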